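The ring in which the bonds change is the six-membered ring of the sultine `O=[S@@:1]1[CH2:6][C:4](c2ccccc2F)=[CH:2][CH2:3][O:8]1`, and the reaction as drawn is `O=[S@@:1]1[CH2:6][C:4](c2ccccc2F)=[CH:2][CH2:3][O:8]1>>O=[S:1]=[O:8].Fc1ccccc1[C:4](=[CH2:6])[CH:2]=[CH2:3]`. The step drawn here, read from left to right, is a retro-hetero-Diels-Alder loss of sulfur dioxide from a sultine to a diene. In this ring, S1 is joined to the methylene carbon C6 and to the ring oxygen O8, and it carries an exocyclic oxygen by a double bond. S1 is a stereocentre as drawn. C6 is bonded to C4, C4 is joined by the ring's carbon-carbon double bond to C2, C2 bears one hydrogen and is bonded to the methylene carbon C3, and C3 closes the ring at O8. C4 carries an ortho-fluorophenyl group. Two bonds break: C6-S1 and C3-O8. C6-C4 rises to a double bond, C2-C3 rises to a double bond, and C4-C2 drops to a single bond. O8-S1 rises to a double bond. The new molecules are sulfur dioxide, in which S1 bears O8 and the exocyclic oxygen as two double-bonded oxygens, and a diene with C6 and C3 as terminal methylene carbons and the ortho-fluorophenyl group on C4. Both barriers count from the reactant at its lowest located minimum, at B3LYP-D3(BJ)/def2-SVP, with geometries and harmonic frequencies of that level, as an ideal gas at 298.15 K and 1 atm; in this class one molecule passes through the saddle point. A free energy of activation holds more than the electronic barrier: the changes in zero-point energy and thermal enthalpy, and the entropy change times minus the temperature. A correction of -1.7 kcal/mol leads from this step's barrier of 19.8 kcal/mol in electronic energy to 18.1 kcal/mol in free energy. Taken alone the entropy term amounts to -0.1 kcal/mol; with one molecule, translation is kept and rotation nearly so, and what changes is vibration. -1.9 kcal/mol is the median correction over 324 of the class's steps, and -2.3 kcal/mol to -1.2 kcal/mol holds four in five of them; the step told here lies inside that range. On a further step of the class take 1.9 kcal/mol off the electronic barrier and keep a margin of 0.7 kcal/mol: that held in at least four of five counted steps. Checked on this step itself: 17.9 kcal/mol from the rule, 18.1 kcal/mol from the calculation, a distance of 0.2 kcal/mol, inside the margin.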